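I start from the drawing: `c1ccc([C:3]#[N+:2][CH2-:5])cc1.c1coc(C[C:6]#[CH:1])n1>>c1ccc([C:3]2=[N:2][CH2:5][CH:1]=[C:6]2Cc2ncco2)cc1`. On the left, a phenyl ring sits on C3. N2 carries the formal plus charge, and C5, a methylene end, carries the formal minus charge. In the second molecule C1 is the terminal alkyne carbon and keeps its hydrogen. C6 bears a methylene group, and that methylene leads on to a five-membered ring with oxygen and nitrogen in it. I read the new connections off the right side. C3-C6 forms. C5-C1 forms. Those two bonds close a ring of five atoms: C3, N2, C5, C1 and C6. C6-C1 and C3-N2 are each drawn triple on the left and double on the right.

The step drawn here, read from left to right, is a 1,3-dipolar cycloaddition of a nitrile ylide to an alkyne.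

Now the energy. I take the saddle point and the minima on both sides as optimised at B3LYP-D3(BJ)/def2-SVP. Every other level is a single point on those structures. I have two questions. How high is the barrier at that level? And how far does the number differ at the others?

What follows is electronic energy at B3LYP-D3(BJ)/def2-SVP in the gas phase, with each barrier counted from the separated molecules, wherever nothing else is named. The climb comes out as a barrier of 2.3 kcal/mol in electronic energy above the separated molecules at B3LYP-D3(BJ)/def2-SVP in the gas phase. The whole step has a reaction energy that comes to -94.1 kcal/mol in electronic energy between the separate, relaxed molecules of the two sides at B3LYP-D3(BJ)/def2-SVP in the gas phase.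

I go on to B3LYP/def2-SVP. Here the calculation has a barrier of 13.4 kcal/mol in electronic energy above the separated molecules at B3LYP/def2-SVP//B3LYP-D3(BJ)/def2-SVP in the gas phase. For the whole step I get a reaction energy that comes to -83.8 kcal/mol in electronic energy between the separate, relaxed molecules of the two sides at B3LYP/def2-SVP//B3LYP-D3(BJ)/def2-SVP in the gas phase. What does the dispersion term do to the barrier? At B3LYP-D3(BJ)/def2-SVP, in electronic energy, the D3(BJ) dispersion term lowers the barrier, counted from the separated molecules, by 11.1 kcal/mol.

The final level is PBE0-D3(BJ)/def2-SVP. The whole step now has a reaction energy that comes to -104.6 kcal/mol in electronic energy between the separate, relaxed molecules of the two sides at PBE0-D3(BJ)/def2-SVP//B3LYP-D3(BJ)/def2-SVP in the gas phase. I take the barrier from two starting points. The saddle point stands at a barrier of 1.5 kcal/mol in electronic energy above the separated molecules at PBE0-D3(BJ)/def2-SVP//B3LYP-D3(BJ)/def2-SVP in the gas phase. The same saddle point also has a barrier of 9.8 kcal/mol in electronic energy above the complex of the two partners at PBE0-D3(BJ)/def2-SVP//B3LYP-D3(BJ)/def2-SVP in the gas phase. Keep basis-set superposition in mind: with a double-zeta basis, partners that sit close use each other's basis functions, so the complex and the saddle point both come out a few kcal/mol too low relative to the separated molecules. One last question: how far apart are the two barriers counted from the separated molecules? From B3LYP-D3(BJ)/def2-SVP to PBE0-D3(BJ)/def2-SVP//B3LYP-D3(BJ)/def2-SVP the barrier, counted from the separated molecules, moves by 0.8 kcal/mol: the two values count as about the same; both barriers are in electronic energy in the gas phase.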